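`CS[C:6](=[S:3])[O:4][CH2:9]/[CH:5]=[CH:1]/c1ccc(C#N)cc1`

A: Begin with the ring of six reacting atoms, S3, C6, O4, C9, C5 and C1, as they stand in this step: `CS[C:6](=[S:3])[O:4][CH2:9]/[CH:5]=[CH:1]/c1ccc(C#N)cc1>>CS[C:6]([S:3][C@H:1](c1ccc(C#N)cc1)[CH:5]=[CH2:9])=[O:4]`.

B: What does the drawing call for?

A: As drawn, from left to right, this step is a [3,3] rearrangement of an O-allylic thiono compound to the S-allylic thiolo compound, drawn as one step. S3-C1 forms and O4-C9 breaks. C6-O4 rises to a double bond and S3-C6 drops to a single bond. C9-C5 rises to a double bond and C5-C1 drops to a single bond.

B: Which groups sit on those atoms?

A: C1 bears a para-cyanophenyl group, C6 bears a methylthio group, and C9 is a methylene end.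

B: So two questions are open. Do the bond to sulfur and the bond to oxygen change in one event, and how far has each come at the saddle point?

A: Take the geometry. The optimised saddle point has S3-C1 at 2.69 Å and O4-C9 at 2.04 Å at the transition state. The six reacting atoms lie roughly as in the boat form of cyclohexane, not as in its chair form.

B: And the ends of the path, for scale?

A: The path opens with an O4-C9 distance of 1.45 Å at the reactant end of the path and closes with an S3-C1 distance of 1.87 Å at the product end of the path. For the next part, the charges are IAO charges and the bond orders are of Wiberg's kind, in the IAO basis, at B3LYP-D3(BJ)/def2-SVP.

B: How far has each bond come, then?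

A: S3-C1 has covered 27% of the way to its product bond order at the transition state, while O4-C9 has covered 65% of the way to its product bond order. As for the sequence, along the path S3-C1 lags behind O4-C9.

B: Does the imaginary mode tell the same story of motion?

A: The saddle point has a single imaginary frequency of 286i cm-1, and of the stretching of the two forming and breaking bonds in the imaginary mode, O4-C9 makes up 81%.

B: Does charge gather on the oxygen that departs from C9?

A: The calculation has O4 with a charge of -0.30 e at the reactant end of the path and O4 with a charge of -0.40 e at the transition state.

B: One stage or two, and where does the saddle point lie between the ends?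

A: Along the path the bonds change in one stage. The two forming and breaking bonds have made 46% of their change in bond order on average at the transition state, and this is a central transition state.

B: How high is the climb?

A: What follows is free energy (harmonic, 1 atm) at ωB97X-D/def2-TZVP on geometries from B3LYP-D3(BJ)/def2-SVP in the gas phase, with each barrier counted from the reactant at its lowest located minimum, wherever nothing else is named. The calculation gives a barrier that comes to 30.3 kcal/mol in free energy (harmonic, 1 atm) above the reactant at its lowest located minimum at ωB97X-D/def2-TZVP//B3LYP-D3(BJ)/def2-SVP in the gas phase.

B: And where does the step end?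

A: It closes with a -11.7 kcal/mol reaction energy in free energy (harmonic, 1 atm) between the reactant and the product, each at its lowest located minimum at ωB97X-D/def2-TZVP//B3LYP-D3(BJ)/def2-SVP in the gas phase.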